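What happens to the bonds in this step, and how high is its barrier?

The ring of atoms in which the bonds change has six members at the saddle point, and all six carry labels in the reaction: `FC(F)(F)[C:6]([CH:4]=[CH2:8])=[O:1].C1CO[CH:3]=[CH:2]C1>>FC(F)(F)[C:6]1=[CH:4][CH2:8][C@@H:3]2OCCC[C@@H:2]2[O:1]1`. The step drawn here, read from left to right, is a hetero-Diels-Alder reaction of a heterodiene with an alkene.

Look at the heterodiene. Its chain of four atoms runs from O1 through C6 and C4 to C8, with double bonds at C6-O1 and C8-C4. C6 bears the trifluoromethyl group, C4 bears one hydrogen, and C8 is a methylene end. The alkene is a six-membered cyclic ether whose one double bond is C3-C2. Each of these two carbons bears one hydrogen; C3 is bonded to the ring oxygen and C2 to a ring methylene.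

Two bonds form: C8-C3 joins the methylene end to the carbon beside the ring oxygen, and O1-C2 joins the carbonyl oxygen to the other alkene carbon. C6-O1, C8-C4 and C3-C2 each drop to a single bond, and C4-C6 rises to a double bond. The shape at the saddle point is endo: the rest of the ring that holds C3 and C2 points towards C4 and C6. The product has a new six-membered ring, fused to the ether ring along C3-C2, and C3 and C2 are now stereocentres as drawn.

One level throughout, B3LYP-D3(BJ)/def2-SVP, geometries and harmonic frequencies included; 298.15 K, ideal gases at 1 atm each; in this class two molecules meet at the saddle point; each barrier is taken from the separated molecules. To the electronic barrier are added the changes in zero-point energy and thermal enthalpy and the entropy term, which is minus the temperature times the change in entropy. This step's barrier is 15.5 kcal/mol in electronic energy and 30.8 kcal/mol in free energy: a correction of +15.3 kcal/mol. By itself the entropy term is +14.7 kcal/mol: two molecules that moved freely are one unit at the saddle point, and that motion is now vibration. The class is counted over 153 steps: their median correction is +14.6 kcal/mol, and four in five of them fall between +13.8 kcal/mol and +15.5 kcal/mol; the step told here lies inside that range. With 14.6 kcal/mol added, the electronic barrier met the barrier in free energy within 0.9 kcal/mol in at least four of five counted steps; the same serves for a further step of the class. 15.5 kcal/mol plus 14.6 kcal/mol makes 30.1 kcal/mol; computed: 30.8 kcal/mol; the gap, 0.7 kcal/mol, lies inside the margin.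

How often such an estimate holds was counted on some computed cases of the class; for further cases it may hold less often.

This step's electronic barrier is better taken from ωB97M-V/def2-TZVP, which on the same geometries gives 23.6 kcal/mol.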